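`Br[C:5]([CH:2]=[CH2:4])=[CH2:6].O=C[CH:1]=[CH2:9]`

Both reactions join the same dienophile, `[CH2:9]=[CH:1]C=O`, to the same four-carbon diene skeleton, and both close a six-membered ring. C4-C9 forms and C6-C1 forms as the two new bonds. C2-C5 rises to a double bond, while C4-C2 drops to a single bond, C5-C6 drops to a single bond and C9-C1 drops to a single bond. Both transition states are exo, with the aldehyde carbonyl group s-cis to the C9-C1 double bond and the reacting atoms in a ring of six atoms.

One thing differs: the group on C5. The bromo member starts from `[CH2:4]=[CH:2][C:5](=[CH2:6])Br` and the methylsulfonyl member from `[CH2:4]=[CH:2][C:5](=[CH2:6])S(C)(=O)=O`. C5 itself gains no new bond, but it stands directly next to C6, which does. What does this exchange do to the barrier, and what differs at the two transition states?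

Barriers are counted from the separated molecules; unless something else is named they are given in electronic energy, in the gas phase, at ωB97M-V/def2-TZVP//B3LYP-D3(BJ)/def2-SVP. For this pair of dienes, going from the methylsulfonyl member to the bromo member raises the barrier in electronic energy above the separated molecules at ωB97M-V/def2-TZVP//B3LYP-D3(BJ)/def2-SVP in the gas phase by 3.2 kcal/mol, from 14.3 kcal/mol to 17.5 kcal/mol.

Bond orders are Wiberg bond orders in the IAO basis and charges are IAO charges, at B3LYP-D3(BJ)/def2-SVP. The bond to ask about next is C6-C1, the new bond at the neighbour of the group. C6-C1 at the transition state of the methylsulfonyl member, 2.44 Å, is shorter than that bond at the transition state of the bromo member, 2.50 Å. At the other end of the diene, C4 lies two bonds from C5, and the question passes to C4-C9. C4-C9 at the transition state of the bromo member, 2.09 Å, is shorter than that bond at the transition state of the methylsulfonyl member, 2.16 Å.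

Which of the new bonds has come further in each member? C4-C9 at the transition state of the bromo member, 2.09 Å, is shorter than C6-C1, 2.50 Å, and at the transition state of the bromo member, C6-C1 is less advanced than C4-C9. Turning to the methylsulfonyl member, C6-C1 at the transition state of the methylsulfonyl member, 2.44 Å, is longer than C4-C9, 2.16 Å. As for the position along the path, the transition state is early in both members.

The neighbour of the group, C6, carries a charge of -0.26 e on C6 at the transition state of the bromo member and a charge of -0.24 e on C6 at the transition state of the methylsulfonyl member. At the other reacting carbons, the two members are about the same in the charge on C4, the charge on C9 and the charge on C1, all at the transition state.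

Both paths end in a six-membered ring with C2-C5 as its double bond, `O=C[C@@H]1CCC=C(Br)C1` for the bromo member and `CS(=O)(=O)C1=CCC[C@@H](C=O)C1` for the methylsulfonyl member. The reaction energy in electronic energy between the separate, relaxed molecules of the two sides at ωB97M-V/def2-TZVP//B3LYP-D3(BJ)/def2-SVP in the gas phase for the methylsulfonyl member, -50.5 kcal/mol, is lower than that for the bromo member, -46.8 kcal/mol. Alongside the first pair of barriers, the barrier in electronic energy above the separated molecules at B3LYP-D3(BJ)/def2-SVP in the gas phase for the methylsulfonyl member, 7.7 kcal/mol, is lower than that for the bromo member, 10.5 kcal/mol.

Does the C4-C9 distance at the transition state go along with the barrier here?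

In this pair the lower barrier in electronic energy above the separated molecules at ωB97M-V/def2-TZVP//B3LYP-D3(BJ)/def2-SVP in the gas phase goes with the longer C4-C9 distance at the transition state.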